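The forecaster saw the structures, the bonds that change, the level and the medium, and it saw no number from the calculation. The step as drawn is `C[C:9](C)([CH2:7]C#N)[N+:5](C)(C)[O-:1]>>C[C:9](C)=[CH:7]C#N.C[N:5](C)[OH:1]`. As drawn, from left to right, this step is a Cope elimination.

On the left, N5 carries a positive charge and O1 a negative one. Two methyl groups sit on N5 and two more on C9. C9 is joined to C7, and C7 carries H7, a second hydrogen and the cyano group. On the right, the cyano group stays on C7 in the alkene, while the former H7 now sits on O1 in a neutral molecule where N5 keeps its two methyl groups. As drawn, H7-O1 forms, H7-C7 and C9-N5 break, and C7-C9 rises to a double bond.

The forecaster reasoned that O1 would be strongly basic and that H7 would be acidic because of the cyano group on C7. It thought that the cyano group would stabilise negative character developing at C7. The forecaster argued that the alkene formed would gain conjugation with the cyano group. It judged that C9-N5 would be easily cleaved at a quaternary carbon. The forecaster concluded that the barrier should lie somewhat below that of an unactivated case. It reasoned that the cyclic array would tie the carbon-hydrogen and oxygen-hydrogen bonds tightly to each other. The forecaster expected H7 to stand roughly midway between C7 and O1, with the transfer advanced but incomplete. It concluded that the coupling would keep the transition state central.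

Height comes first, then the bonds. Energies are given in electronic energy at ωB97M-V/def2-TZVP//B3LYP-D3(BJ)/def2-SVP in the gas phase and a barrier is counted from the minimum at the reactant end of the path, unless something else is named. The calculation gives a 17.2 kcal/mol barrier above the minimum at the reactant end of the path, in electronic energy at ωB97M-V/def2-TZVP//B3LYP-D3(BJ)/def2-SVP in the gas phase. The blind forecast of 22.0 kcal/mol for the barrier in electronic energy above the minimum at the reactant end of the path at ωB97M-V/def2-TZVP//B3LYP-D3(BJ)/def2-SVP in the gas phase proved 4.8 kcal/mol too high. The step as a whole has a reaction energy that comes to -4.5 kcal/mol between the minima at the two ends of the path, in electronic energy at ωB97M-V/def2-TZVP//B3LYP-D3(BJ)/def2-SVP in the gas phase.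

Now the saddle point itself, which has a single imaginary frequency of 1228i cm-1. On the carbon side the optimised path shows H7-C7 at 1.11 Å at the reactant end of the path and H7-C7 at 1.37 Å at the transition state. The forecast of 1.35 Å for H7-C7 proved 0.02 Å too short, which counts as a hit. The oxygen side shows H7-O1 at 0.97 Å at the product end of the path and H7-O1 at 1.24 Å at the transition state. The forecast of 1.25 Å for H7-O1 proved 0.01 Å too long, which counts as a hit. The nitrogen side shows C9-N5 at 1.60 Å at the reactant end of the path and C9-N5 at 1.94 Å at the transition state.

How far has each bond come? Bond orders are Wiberg bond orders in the IAO basis and charges are IAO charges, at B3LYP-D3(BJ)/def2-SVP. The saddle point has H7-O1 with a bond order of 0.43 at the transition state and H7-C7 with a bond order of 0.44. The bond order of C9-N5 at the transition state, 0.52, is larger than that of H7-C7, 0.44. Between the two carbons the saddle point has C7-C9 with a bond order of 1.16 at the transition state. The oxygen carries -0.69 e on O1 at the reactant end of the path and -0.51 e on O1 at the transition state. The carbon that loses the hydrogen carries -0.30 e on C7 at the reactant end of the path and -0.38 e on C7 at the transition state. H7-O1 has made 48% of its change in bond order, and H7-C7 has made 49% of its change in bond order. C9-N5 has made 37% of its change in bond order. At the transition state, H7-C7 and H7-O1 are about equally far along. On average the three forming and breaking bonds stand at 45% of their change in bond order at the transition state. The blind forecast that the transition state would be central holds: the transition state is central.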